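Bonds to make and break, read off the drawing: `C[C:9]#[N+:1][N-:8]/[CH:7]=[N:6]/c1ccccc1F>>C[c:9]1[n:1][n:8][cH:7][n:6]1-c1ccccc1F`. The step drawn here, read from left to right, is a ring closure of an N-imidoyl nitrile imine to a 4H-1,2,4-triazole.

C9-N6 is the one new bond, and no pair of atoms loses its bond outright. On the left stands an open chain. C9 carries a methyl group and is triple-bonded to N1, which bears a formal plus charge. N1 is joined to N8, which bears a formal minus charge. N8 has a single bond to C7, a carbon with one hydrogen, and C7 is double-bonded to N6. N6 carries a phenyl ring with fluorine on the ring carbon next to the point of attachment. On the right stands a neutral molecule with a five-membered ring of three nitrogens and two carbons: C9, N1, N8, C7, N6. The new bond C9-N6 joins the two ends of the chain. Written with localised bonds, the product has C9-N1 as a double bond in place of the triple bond. N8-C7 rises to a double bond, and C7-N6 drops to a single bond. In the product, C9 is bonded to the methyl carbon, N1 and N6, and N6 to C7, C9 and the phenyl ring.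

Both levels are run on one set of geometries, from B3LYP-D3(BJ)/def2-SVP; a reaction energy is the difference between the reactant and the product, each at its lowest located minimum; electronic energies in the gas phase are used throughout. For this step the calculation gives a reaction energy of -52.4 kcal/mol at M06-2X/def2-TZVP and of -56.8 kcal/mol at ωB97M-V/def2-TZVP: the reaction energy shifts by -4.4 kcal/mol. Within the class, over 65 counted steps, the same change of level shifts the reaction energy by -3.8 kcal/mol in the median, by -4.2 kcal/mol to -3.1 kcal/mol in eight of ten; this step, not one of those counted, lies under that span. As to a further step of the class, its reaction energy at M06-2X/def2-TZVP less 3.8 kcal/mol stands for the one at ωB97M-V/def2-TZVP, allowing 0.7 kcal/mol, as far as that span reaches from the median; the margin tells how well the one level can stand in for the other in this class, not how accurate either is. Applied to this step, the rule turns -52.4 kcal/mol into -56.2 kcal/mol (less 3.8 kcal/mol); the value computed at ωB97M-V/def2-TZVP is -56.8 kcal/mol, a gap of 0.6 kcal/mol, inside the margin; taken over unchanged, the value at M06-2X/def2-TZVP would lie 4.4 kcal/mol from the one at ωB97M-V/def2-TZVP; a step beyond the span's end nearer the median can still lie inside the margin, which is the span's longer side.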